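Which bonds are made and which are broken in `C[C@:8]12C(CO)=[CH:6][C@H:5]([N:3]=[N:2]1)[N:4]=[N:9]2>>C[c:8]1c(CO)[cH:6][cH:5][n:3][n:2]1.[N:4]#[N:9]`? No new bond joins atoms that were apart; C8-N9 and N4-C5 break.

The step drawn here, read from left to right, is a retro-Diels-Alder loss of dinitrogen from the bicyclic adduct of an azine and an alkyne.

What is the reactant? It is a bicycle with C8 and C5 as bridgeheads, linked by three bridges of two atoms each. One bridge is N2 and N3, joined by a double bond, with N2 on C8 and N3 on C5. The second is N9 and N4, also joined by a double bond, with N9 on C8 and N4 on C5. The third is a carbon-carbon double bond between C6, which is attached to C5, and the ring carbon bearing the hydroxymethyl group, which is attached to C8. Beyond its three ring bonds, C8 carries a methyl group and C5 a hydrogen.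

What leaves? N4 and N9 depart as one molecule, `[N:4]#[N:9]`, and N9-N4 becomes a triple bond.

What remains? The remaining six-membered ring is the pyridazine `C[c:8]1[n:2][n:3][cH:5][cH:6]c1CO`, with N2 and N3 adjacent. C8-N2, C5-N3 and C5-C6 gain double-bond character in this ring, and C8 and C5 each have two ring neighbours.

On geometries from B3LYP-D3(BJ)/def2-SVP throughout: electronic energies in the gas phase, with barriers from the reactant at its lowest located minimum. The barrier of this step: 2.2 kcal/mol at B3LYP-D3(BJ)/def2-SVP; 1.6 kcal/mol at B3LYP-D3(BJ)/def2-TZVP; the move, -0.6 kcal/mol. For that change the class's median is -0.5 kcal/mol over 54 steps computed alike; eight of ten lie between -0.6 kcal/mol and -0.4 kcal/mol; this step lies at the lower edge of that span. For a next step computed alike, put the B3LYP-D3(BJ)/def2-TZVP barrier at the B3LYP-D3(BJ)/def2-SVP barrier plus the class's median, allowance 0.1 kcal/mol: no fewer than eight of ten counted steps lay within the allowance. Before anything is added, this step's two barriers stand 0.6 kcal/mol apart; the sum with the median, 1.7 kcal/mol, is 0.1 kcal/mol off, within the allowance. This step is one of the 54 steps counted.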